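You see what the forecaster saw: the drawing `[N-:7]=[N+:6]=[O:1].Fc1ccc([C:2]#[CH:8])cc1>>Fc1ccc(-[c:2]2[n:7][n:6][o:1][cH:8]2)cc1`, with the bonds that change marked on it, plus the level and the medium. What it lacked was any number from the calculation. The step drawn here, read from left to right, is a 1,3-dipolar cycloaddition of nitrous oxide to an alkyne. Partner A is `[N-:7]=[N+:6]=[O:1]`, which bears O1, N6 and N7, and partner B is `[CH:8]#[C:2]c1ccc(F)cc1`, which bears C2 and C8.

Read the drawing with me. In partner A, N6 stands between O1 and N7, and the drawing puts a formal negative charge on N7 and a formal positive charge on N6. In partner B, C2 and C8 are joined by the triple bond, C2 carries the fluorinated aryl ring and C8 carries a hydrogen. O1-C8 and N7-C2 are the two new bonds, so a five-membered ring closes.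

What would you say with only this in hand? The forecaster reasoned that partner A would be a very poor dipole. It reasoned that the linear shape would be given up reluctantly, and it expected the bending to be costly. The alkyne was thought to be a reluctant partner as well, since its pi bond would be strong and its carbons would have to rehybridize. The forecaster concluded that both partners would push the barrier up. The forecaster argued, probably mistakenly, that N7 would be the nucleophilic end and O1 the reluctant end; in nitrous oxide the oxygen is usually taken as the nucleophilic end. It expected a noticeably uneven transition state, with N7-C2 clearly shorter than O1-C8. It reasoned that the strong exothermicity would pull the transition state to a central position on the path.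

Now to the calculation. The path runs in one stage, and the saddle point has a single imaginary frequency of 483i cm-1. Take the oxygen end: the optimised structure has O1-C8 measuring 2.10 Å at the transition state. The forecast of 2.35 Å for O1-C8 proved 0.25 Å too long. Now the other new bond: the saddle point has N7-C2 measuring 2.09 Å. The forecast of 2.05 Å for N7-C2 proved 0.04 Å too short, which counts as a hit.

How far have the bonds come there? Bond orders are Wiberg bond orders in the IAO basis and charges are IAO charges, at B3LYP-D3(BJ)/def2-SVP. The two new bonds stand at an O1-C8 bond order of 0.30 at the transition state and an N7-C2 bond order of 0.35. The other bonds of the ring show an O1-N6 bond order of 1.43, an N6-N7 bond order of 2.14 and a C8-C2 bond order of 2.42. O1-C8 has covered 25% of the way to its product bond order, and N7-C2 has covered 29% of the way to its product bond order. The two forming bonds have made 27% of their change in bond order on average. N7-C2 and O1-C8 are about equally far along at the transition state. Look at the motion across the saddle point too: O1-C8 makes up 46% of the stretching of the two forming bonds in the imaginary mode, and N7-C2 makes up 54% of the stretching of the two forming bonds in the imaginary mode. The blind forecast that the transition state would be central does not hold: this is an early transition state.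

What does all this cost? Here the level is ωB97M-V/def2-TZVP//B3LYP-D3(BJ)/def2-SVP in the gas phase, energies are told in electronic energy and a barrier is measured from the complex of the two partners, save where something else is named. Across the whole step, the path covers a -42.2 kcal/mol reaction energy between the minima at the two ends of the path, in electronic energy at ωB97M-V/def2-TZVP//B3LYP-D3(BJ)/def2-SVP in the gas phase. Split the climb into its parts, starting with the bending of the partners. The electronic distortion energy of partner A at B3LYP-D3(BJ)/def2-SVP in the gas phase, 29.0 kcal/mol, is larger than that of partner B, 11.1 kcal/mol. Against that stands an electronic interaction energy of -15.7 kcal/mol between the two distorted partners at the transition state at B3LYP-D3(BJ)/def2-SVP in the gas phase. Which pair of frontier orbitals is the closer one? The gap from the HOMO of partner B to the LUMO of partner A at B3LYP-D3(BJ)/def2-SVP, 6.0 eV, is smaller than the gap from the HOMO of partner A to the LUMO of partner B at B3LYP-D3(BJ)/def2-SVP, 8.3 eV. Finally, how high is the climb from the complex? On the geometries optimised at B3LYP-D3(BJ)/def2-SVP, the saddle point's and those of the minima on both sides, the barrier in electronic energy above the complex of the two partners in the gas phase comes to 28.4 kcal/mol at B3LYP-D3(BJ)/def2-SVP, 28.3 kcal/mol at B3LYP/6-31G(d), 30.5 kcal/mol at B3LYP-D3(BJ)/def2-TZVP, 35.2 kcal/mol at M06-2X/def2-TZVP and 32.4 kcal/mol at ωB97M-V/def2-TZVP. The blind forecast of 27.0 kcal/mol for the barrier in electronic energy above the complex of the two partners at ωB97M-V/def2-TZVP//B3LYP-D3(BJ)/def2-SVP in the gas phase proved 5.4 kcal/mol too low.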